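`O[C:7]1=[C:4](O)C[O:1][C:3]1=[O:6]`

Two bonds define this step as drawn: C4-O1 forms and C3-O1 breaks. In the reactant `O[C:7]1=[C:4](O)C[O:1][C:3]1=[O:6]` the ring oxygen O1 is bonded to the carbonyl carbon C3, which carries O6 and is joined to C7; C7 in turn is joined by a double bond to C4, and both C7 and C4 bear a hydroxyl group. In the product `O[C:7](=[C:3]=[O:6])[C@@:4]1(O)C[O:1]1` O1 has left C3 and sits on C4, where it closes a three-membered ring with the neighbouring methylene carbon. C7-C4 drops to a single bond, and C3-C7 rises to a double bond, so that C7, C3 and O6 make up a cumulated chain outside the new ring. At the saddle point the reacting atoms O1, C3, C7 and C4 form a ring of four atoms.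

The saddle point and the minima on both sides of it were optimised at B3LYP-D3(BJ)/def2-SVP; every other level discussed below is a single point on those geometries. What remains open is quantitative. How high is the barrier of such a shift of oxygen from one carbon to another, how does the product stand in energy against the reactant, and how does each answer move when the level is changed? As a convention, barriers are counted from the minimum at the reactant end of the path; unless something else is named they are given in electronic energy, in the gas phase, at B3LYP-D3(BJ)/def2-SVP.

For the geometry's own level the calculation gives a barrier in electronic energy above the minimum at the reactant end of the path at B3LYP-D3(BJ)/def2-SVP in the gas phase that comes to 74.6 kcal/mol. The companion quantity is a reaction energy in electronic energy between the minima at the two ends of the path at B3LYP-D3(BJ)/def2-SVP in the gas phase that comes to 59.7 kcal/mol.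

The nearest variant omits the dispersion term, and the calculation then gives a barrier in electronic energy above the minimum at the reactant end of the path at B3LYP/def2-SVP//B3LYP-D3(BJ)/def2-SVP in the gas phase that comes to 74.4 kcal/mol. Stated as a difference, at B3LYP-D3(BJ)/def2-SVP, in electronic energy, the D3(BJ) dispersion term moves the barrier, counted from the minimum at the reactant end of the path, by 0.2 kcal/mol, which counts as about the same. The same variant yields a reaction energy in electronic energy between the minima at the two ends of the path at B3LYP/def2-SVP//B3LYP-D3(BJ)/def2-SVP in the gas phase that comes to 59.1 kcal/mol.

Next in the series, the calculation gives a barrier in electronic energy above the minimum at the reactant end of the path at M06-2X/def2-TZVP//B3LYP-D3(BJ)/def2-SVP in the gas phase that comes to 79.3 kcal/mol. Against the starting value, in electronic energy in the gas phase, the change from B3LYP-D3(BJ)/def2-SVP to M06-2X/def2-TZVP//B3LYP-D3(BJ)/def2-SVP raises the barrier, counted from the minimum at the reactant end of the path, by 4.7 kcal/mol. For the two ends of the path it gives a reaction energy in electronic energy between the minima at the two ends of the path at M06-2X/def2-TZVP//B3LYP-D3(BJ)/def2-SVP in the gas phase that comes to 56.1 kcal/mol.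

The remaining member of the series gives a barrier in electronic energy above the minimum at the reactant end of the path at ωB97M-V/def2-TZVP//B3LYP-D3(BJ)/def2-SVP in the gas phase that comes to 75.8 kcal/mol. Its result for the two minima is a reaction energy in electronic energy between the minima at the two ends of the path at ωB97M-V/def2-TZVP//B3LYP-D3(BJ)/def2-SVP in the gas phase that comes to 57.4 kcal/mol. For the barrier, in electronic energy in the gas phase, the change from B3LYP-D3(BJ)/def2-SVP to ωB97M-V/def2-TZVP//B3LYP-D3(BJ)/def2-SVP raises the barrier, counted from the minimum at the reactant end of the path, by 1.2 kcal/mol.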